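`CCC(=O)C(C)(C)[c:3]1[n:5][s:7][c:6](=O)[o:1]1>>CCC(=O)C(C)(C)[C:3]#[N+:5][S-:7].O=[C:6]=[O:1]`

`CC(C)(C1CCC1)[c:3]1[n:5][s:7][c:6](=O)[o:1]1>>CC(C)(C1CCC1)[C:3]#[N+:5][S-:7].O=[C:6]=[O:1]`

The pair shown is made of two reactions of a single class: from left to right as drawn, a loss of carbon dioxide from a 1,3,4-oxathiazol-2-one to a nitrile sulfide each time.

The single change between the two starting materials is one group: the propanoyl member has a propanoyl group where the cyclobutyl member has a cyclobutyl group. The left-hand side of each reaction is a five-membered ring of two carbons, one nitrogen, one sulfur and one oxygen. Its atoms run C3, N5, S7, C6, O1, and C6 also bears a carbonyl oxygen outside the ring. The right-hand side is two molecules: an open chain of C3, N5 and S7, and carbon dioxide, made of C6, O1 and that carbonyl oxygen. In both members, C3-O1 and S7-C6 are gone. No new link between atoms appears, but C3-N5 is drawn as a triple bond on the right, with a positive charge on N5 and a negative charge on S7, and C6-O1 rises to a double bond. The changed group stands on no atom whose bonds change: on both sides it is bonded to the carbon attached to C3, one carbon away from C3. The propanoyl group is joined there through its carbonyl carbon, the cyclobutyl group through a carbon of its four-membered ring.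

The four numbers rest on the structures optimised in the gas phase; two reaction energies within 1.0 kcal/mol of each other are too close to call; otherwise the more negative one is named as the lower; neither the kind of energy nor the level changes: each number is an electronic reaction energy at B3LYP-D3(BJ)/def2-SVP; a reaction energy is, for both members, the difference between the separate, relaxed molecules of the two sides, left-hand side subtracted from right-hand side. The propanoyl member's reaction energy in the gas phase amounts to 16.4 kcal/mol, the cyclobutyl member's to 14.6 kcal/mol; the cyclobutyl member's reaction energy is the lower of the two, by 1.8 kcal/mol. In a conductor-like polarizable continuum model of toluene the reaction energy of the propanoyl member is 14.9 kcal/mol and that of the cyclobutyl member 12.9 kcal/mol, so that the cyclobutyl member lies 2.0 kcal/mol lower. Subtracting the propanoyl member's reaction energy from the cyclobutyl member's gives the energy of a formal exchange: the cyclobutyl member's reaction forwards, the propanoyl member's backwards. Between the gas phase and the conductor-like model of toluene the shifts in reaction energy are -1.5 kcal/mol for the propanoyl member, -1.7 kcal/mol for the cyclobutyl member; the difference between the two changes by 0.2 kcal/mol, from -1.8 kcal/mol to -2.0 kcal/mol. The count for this class covers 189 pairs built from 157 reactions: signs aside, the median is 1.2 kcal/mol for a reaction energy's shift and 0.2 kcal/mol for a difference's change, and 0.4 kcal/mol bounds the change in eight pairs out of ten; of 50 pairs with a lower member in the gas phase, that member is still the lower in the conductor-like model of toluene in 37, the other one in none, and the call is too close in 13; this pair is part of that count. Given a further pair from this class, carry the difference in the gas phase over unchanged; eight times out of ten the difference in the conductor-like model of toluene lies within 0.4 kcal/mol of that; the ranking is kept in 37 of 50 ranked pairs; for a single reaction energy the median shift is 1.2 kcal/mol, two times the difference's 0.2 kcal/mol or more; whether the continuum model is right in itself, these counts do not say. Held against that rule, this pair's difference changes by 0.2 kcal/mol, within the rule's 0.4 kcal/mol; the ranking is the same both times: the cyclobutyl member lies lower in the gas phase and in the conductor-like model of toluene.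

How often such an estimate holds was counted on some computed cases of the class; for further cases it may hold less often.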